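A: Start with the drawing: `COC(OC)c1cn[c:2]([N:9]=[N+:5]=[N-:3])[n:8]c1>>COC(OC)c1cn[c:2]2[n:9][n:5][n:3][n:8]2c1` The reactant has a six-membered ring holding two nitrogens. The azide chain stands on C2 through N9, with N5 as its middle atom and N3 as its end. N8 is a ring nitrogen next to C2. On the carbon across the ring from C2 sits the dimethoxymethyl group.

B: Which bond has to form?

A: N8-N3 forms. The product carries a five-membered ring fused to the six-membered one.

As drawn, from left to right, this step is an azide-tetrazole ring closure.

B: How high is the climb to that product? Is that one number or several? And does it depend on the kind of energy, or on the method?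

A: Several numbers belong to this one saddle point, so we need a starting convention. Here it is: unless something else is named, barriers are counted from the reactant at its lowest located minimum and given in electronic energy, in the gas phase, at ωB97M-V/def2-TZVP//B3LYP-D3(BJ)/def2-SVP. On that convention the saddle point stands at a 23.5 kcal/mol barrier at ωB97M-V/def2-TZVP//B3LYP-D3(BJ)/def2-SVP in the gas phase, in electronic energy, above the reactant at its lowest located minimum.

B: Take the kinds of energy in turn. What about zero-point energy?

A: Here the step shows a 22.9 kcal/mol barrier at ωB97M-V/def2-TZVP//B3LYP-D3(BJ)/def2-SVP in the gas phase, in electronic energy with zero-point energy, above the reactant at its lowest located minimum.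

B: Enthalpy?

A: The calculation finds a 22.3 kcal/mol barrier at ωB97M-V/def2-TZVP//B3LYP-D3(BJ)/def2-SVP in the gas phase, in enthalpy, above the reactant at its lowest located minimum.

B: And free energy?

A: The step has a 23.9 kcal/mol barrier at ωB97M-V/def2-TZVP//B3LYP-D3(BJ)/def2-SVP in the gas phase, in free energy (harmonic, 1 atm), above the reactant at its lowest located minimum.

B: What does a standard state mean for a free energy?

A: It is the reference concentration or pressure at which each dissolved species is taken when its free energy is quoted. With the other standard state, the saddle point has a 23.9 kcal/mol barrier at ωB97M-V/def2-TZVP//B3LYP-D3(BJ)/def2-SVP in the gas phase, in free energy (harmonic, 1 M), above the reactant at its lowest located minimum.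

B: What about the treatment of the low modes?

A: The step then shows a 23.6 kcal/mol barrier at ωB97M-V/def2-TZVP//B3LYP-D3(BJ)/def2-SVP in the gas phase, in free energy (low modes after Grimme, 1 atm), above the reactant at its lowest located minimum. With the other standard state, it shows a 23.6 kcal/mol barrier at ωB97M-V/def2-TZVP//B3LYP-D3(BJ)/def2-SVP in the gas phase, in free energy (low modes after Grimme, 1 M), above the reactant at its lowest located minimum.

B: Now keep the structures and vary the method. What comes out?

A: On the geometries optimised at B3LYP-D3(BJ)/def2-SVP, the saddle point's and those of the minima on both sides, the barrier in electronic energy above the reactant at its lowest located minimum in the gas phase comes to 24.1 kcal/mol at B3LYP-D3(BJ)/def2-SVP, 24.0 kcal/mol at B3LYP-D3(BJ)/def2-TZVP, 24.5 kcal/mol at ωB97X-D/6-311+G(d,p), 25.3 kcal/mol at ωB97X-D/def2-TZVP and 23.5 kcal/mol at ωB97M-V/def2-TZVP.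

B: How does each compare with the method of the geometries?

A: Take them one at a time. With B3LYP-D3(BJ)/def2-SVP as the reference, B3LYP-D3(BJ)/def2-TZVP//B3LYP-D3(BJ)/def2-SVP moves the barrier, counted from the reactant at its lowest located minimum, by no more than 0.1 kcal/mol, in electronic energy in the gas phase: the two values count as about the same. Next, with B3LYP-D3(BJ)/def2-SVP as the reference, ωB97X-D/6-311+G(d,p)//B3LYP-D3(BJ)/def2-SVP moves the barrier, counted from the reactant at its lowest located minimum, by no more than 0.4 kcal/mol, in electronic energy in the gas phase: the two values count as about the same. Then, with B3LYP-D3(BJ)/def2-SVP as the reference, ωB97X-D/def2-TZVP//B3LYP-D3(BJ)/def2-SVP gives a barrier, counted from the reactant at its lowest located minimum, that is 1.2 kcal/mol higher, in electronic energy in the gas phase.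

B: Where does the step lead?

A: The step has a 4.9 kcal/mol reaction energy at B3LYP-D3(BJ)/def2-SVP in the gas phase, in electronic energy, between the minima at the two ends of the path. The path shows a -0.3 kcal/mol reaction energy at ωB97M-V/def2-TZVP//B3LYP-D3(BJ)/def2-SVP in the gas phase, in electronic energy, between the minima at the two ends of the path.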